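Start with what the drawing itself shows. The reactant `C=C(O)[C:6]1=[CH:5][CH:7](N)[CH2:8]1` is a four-membered carbon ring. C6 carries the side chain, a vinyl unit with a hydroxyl group on the carbon joined to C6. C6 is drawn with a double bond to C5. C5 bears one hydrogen and is joined to C7. C7 carries the amino group, and C8 is a methylene carbon that links C7 with C6. The product `C=C(O)[C:6](/[CH:5]=[CH:7]/N)=[CH2:8]` is an open chain with the same groups on the same atoms.

What must change to get from one drawing to the other? C7-C8 breaks, and that opens the ring. C7-C5 rises to a double bond. C6-C5 drops to a single bond. C8-C6 rises to a double bond. Nothing in the side chain or the amino group is redrawn. The reacting atoms are C5, C6, C7 and C8, and at the transition state they form a ring of four atoms.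

The drawings leave several things open. How long is C7-C8 at the points where the path can be inspected? Where on the path does the transition state lie? Does the ring open in a single stage? How high is the barrier?

Any answer needs its conventions fixed. For the energies, the level is B3LYP-D3(BJ)/def2-SVP in the gas phase and the energies are given in electronic energy, unless something else is named; a barrier is counted from the minimum at the reactant end of the path. For the bonds, the bond orders are of Wiberg's kind, in the IAO basis.

The bond to watch near the reactant end is the one between the carbon with the amino group and the methylene carbon: at 2% of the stretch of the path in which the bonds change the electronic energy at B3LYP-D3(BJ)/def2-SVP in the gas phase is 7.0 kcal/mol above the minimum at the reactant end of the path, with C7-C8 at 1.69 Å (bond order 0.89).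

A sceptic now asks where the top of the path is. By the calculation, the transition state lies at 46% of the stretch of the path in which the bonds change. As to its character, judged by how far the bond changes have come, the transition state is central.

Does the breaking bond keep pace with that position? For this bond, C7-C8 reaches half of its change at 47% of the stretch of the path in which the bonds change.

The next thing to look at is the same pair of carbons just beyond the top, where the ring is opening: at 50% of the stretch of the path in which the bonds change the electronic energy at B3LYP-D3(BJ)/def2-SVP in the gas phase is 20.9 kcal/mol above the minimum at the reactant end of the path, with C7-C8 at 2.18 Å (bond order 0.46).

Is there a resting place anywhere between the two ends? According to the computed profile, the path has a single stage.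

What remains is the height of the climb. The path's own level yields a 21.2 kcal/mol barrier in electronic energy above the minimum at the reactant end of the path at B3LYP-D3(BJ)/def2-SVP in the gas phase. How does that height stand at a second level on the same geometries? There the ring opening has a 25.3 kcal/mol barrier in electronic energy above the minimum at the reactant end of the path at ωB97M-V/def2-TZVP//B3LYP-D3(BJ)/def2-SVP in the gas phase.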